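Read the groups off the drawing: `C[c:3]1[cH:8][cH:2]c(=O)o[cH:5]1.CC(C)(C)[C:7]#[CH:4]>>CC(C)(C)[C:7]1=[CH:4][C@@H:2]2C(=O)O[C@H:5]1[C:3](C)=[CH:8]2`. The step drawn here, read from left to right, is a Diels-Alder reaction of a 2-pyrone with an alkyne. The pyrone ring holds six atoms: the ring oxygen, the carbonyl carbon and the four carbons C2, C8, C3 and C5. C2 bears a hydrogen and stands next to the carbonyl carbon. C5 bears a hydrogen and stands next to the ring oxygen. C8 bears a hydrogen and links C2 to C3. C3 carries the methyl group and is bonded directly to C5. Written with alternating bonds, the ring has double bonds at C2-C8 and C3-C5, with the single bond C8-C3 between them. The alkyne is a terminal one: C4 bears a hydrogen, and C7 bears the tert-butyl group. The hydrogen-bearing end, C4, meets C2 on the carbonyl side of the ring, and C7 meets C5 on the oxygen side. Two bonds form, C2-C4 and C5-C7. C2-C8 and C3-C5 each drop to a single bond, C8-C3 rises to a double bond, and the triple bond C4-C7 becomes a double bond. The product is bridged: a new six-membered carbon ring runs through C2, C4, C7, C5, C3 and C8, and the lactone link of carbonyl carbon and ring oxygen spans it between C2 and C5. C2 now bears C4 as well as its hydrogen, C8 and the carbonyl carbon, and C5 bears C7 as well as its hydrogen, C3 and the ring oxygen. Gas phase, electronic energies, barriers from the separated molecules; the geometries come from B3LYP-D3(BJ)/def2-SVP. This step's barrier is 30.8 kcal/mol at B3LYP/def2-SVP and 19.7 kcal/mol at B3LYP-D3(BJ)/def2-SVP: it moves by -11.1 kcal/mol. Its class, 77 steps computed alike, has a median of -10.0 kcal/mol for that change, with eight of ten from -11.0 kcal/mol to -8.9 kcal/mol: this step lies under the lower end of that span. In eight of ten or more of these steps the class's median, added to the barrier at B3LYP/def2-SVP, gave the barrier at B3LYP-D3(BJ)/def2-SVP to within 1.1 kcal/mol: on a next step of the class computed alike allow for that much. This step's own sum, 20.8 kcal/mol, misses its barrier at B3LYP-D3(BJ)/def2-SVP by 1.1 kcal/mol: within the allowance; that allowance is the span's longer side: a step can lie beyond the nearer end of the span and within the allowance; taken as it is, the barrier at B3LYP/def2-SVP misses that at B3LYP-D3(BJ)/def2-SVP by 11.1 kcal/mol; this step is itself among the 77 steps counted.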